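In `C=C/C=C/[c:1]1o[cH:8][cH:2][cH:5]1` a butadienyl chain sits on C1, a carbon bonded to the ring oxygen of the furan ring. C8, the other carbon bonded to that oxygen, carries a hydrogen and no chain. In `CC(=O)OC[CH:4]=[O:7]` an acetoxymethyl group sits on C4, the carbon of the aldehyde group, and O7 is the aldehyde oxygen.

What do the two molecules become? The whole step reads `C=C/C=C/[c:1]1o[cH:8][cH:2][cH:5]1.CC(=O)OC[CH:4]=[O:7]>>C=C/C=C/[C@:1]12O[C@H:8]([CH:2]=[CH:5]1)[O:7][C@H:4]2COC(C)=O`.

The step drawn here, read from left to right, is a hetero-Diels-Alder reaction of a diene with a heterodienophile.

Which bonds change? The new bonds are C1-C4 and C8-O7. C4-O7 drops to a single bond, and C5-C2 rises to a double bond. At the transition state the reacting atoms form a ring of six atoms, and the arrangement is exo with respect to the acetoxymethyl group.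

What should the climb cost? The forecaster reasoned that the furan ring would make a poor diene, since its aromatic stabilisation would be lost in the product. It reasoned that the carbonyl group would be a demanding partner with its strong pi bond. The forecaster expected the butadienyl chain to help. The forecaster concluded that the climb would stay demanding all the same.

And where should the step end? The forecaster reasoned that two new sigma bonds would normally pay well. The forecaster expected the lost ring stabilisation and the bridged framework to consume that gain. It concluded that the adduct would lie below the separated molecules.

How high is the saddle point? For what comes now, unless the sentence names something else, read every energy as electronic energy at ωB97M-V/def2-TZVP on geometries from B3LYP-D3(BJ)/def2-SVP in the gas phase and every barrier as measured from the separated molecules. The calculation gives the step a 26.0 kcal/mol barrier above the separated molecules, in electronic energy at ωB97M-V/def2-TZVP//B3LYP-D3(BJ)/def2-SVP in the gas phase. The blind forecast of 28.0 kcal/mol for the barrier in electronic energy above the separated molecules at ωB97M-V/def2-TZVP//B3LYP-D3(BJ)/def2-SVP in the gas phase was 2.0 kcal/mol too high, which counts as a hit.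

From where is the climb counted? The two partners can also start from the complex that they form. From that starting point the step faces a 30.5 kcal/mol barrier above the complex of the two partners, in electronic energy at ωB97M-V/def2-TZVP//B3LYP-D3(BJ)/def2-SVP in the gas phase. Counted from the complex of the two partners the barrier in electronic energy at B3LYP-D3(BJ)/def2-SVP in the gas phase is 6.5 kcal/mol higher than counted from the separated molecules. One caution: in a basis of this size each partner borrows the other's basis functions once the two are close, which lowers the complex and the transition state by a few kcal/mol against the separated molecules (basis-set superposition).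

What do other levels make of the same structures? Level after level on the same structures (the saddle point and the minima on both sides, from B3LYP-D3(BJ)/def2-SVP), the barrier in electronic energy above the separated molecules in the gas phase reads 25.8 kcal/mol at B3LYP-D3(BJ)/def2-SVP, 25.0 kcal/mol at PBE0-D3(BJ)/def2-TZVP, 27.2 kcal/mol at ωB97X-D/6-311+G(d,p), 25.7 kcal/mol at ωB97X-D/def2-SVP and 26.0 kcal/mol at ωB97M-V/def2-TZVP.

Each comparison now starts from the level that supplied the geometries. To begin with, set against B3LYP-D3(BJ)/def2-SVP, PBE0-D3(BJ)/def2-TZVP//B3LYP-D3(BJ)/def2-SVP moves the barrier, counted from the separated molecules, by 0.8 kcal/mol: the two values count as about the same; both barriers are in electronic energy in the gas phase. Next, set against B3LYP-D3(BJ)/def2-SVP, ωB97X-D/def2-SVP//B3LYP-D3(BJ)/def2-SVP moves the barrier, counted from the separated molecules, by 0.1 kcal/mol: the two values count as about the same; both barriers are in electronic energy in the gas phase. The third comparison stands apart in its basis set: set against B3LYP-D3(BJ)/def2-SVP, ωB97X-D/6-311+G(d,p)//B3LYP-D3(BJ)/def2-SVP raises the barrier, counted from the separated molecules, by 1.4 kcal/mol; both barriers are in electronic energy in the gas phase.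

Where does the step lead? The calculation finds a reaction energy of 3.4 kcal/mol between the separate, relaxed molecules of the two sides, in electronic energy at ωB97M-V/def2-TZVP//B3LYP-D3(BJ)/def2-SVP in the gas phase. The blind forecast of -2.0 kcal/mol for the reaction energy in electronic energy between the separate, relaxed molecules of the two sides at ωB97M-V/def2-TZVP//B3LYP-D3(BJ)/def2-SVP in the gas phase was 5.4 kcal/mol too low. The path shows a reaction energy of 8.4 kcal/mol between the minima at the two ends of the path, in electronic energy at ωB97M-V/def2-TZVP//B3LYP-D3(BJ)/def2-SVP in the gas phase. The geometries' own method shows a reaction energy of 16.6 kcal/mol between the minima at the two ends of the path, in electronic energy at B3LYP-D3(BJ)/def2-SVP in the gas phase.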